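A forecaster working blind had the structures, the bonds that change, the level and the medium before it, and no number of the calculation. The drawn reaction is `COC(=O)C[N+:5](=[CH2:6])[O-:8].COC(OC)[C:7]#[CH:1]>>COC(=O)C[N:5]1[CH2:6][CH:1]=[C:7](C(OC)OC)[O:8]1`. The step drawn here, read from left to right, is a 1,3-dipolar cycloaddition of a nitrone to an alkyne. Partner A is `[CH2:6]=[N+:5]([O-:8])CC(=O)OC`, which bears N5, C6 and O8, and partner B is `[CH:1]#[C:7]C(OC)OC`, which bears C1 and C7.

In partner A, N5 carries a methylene group with the ester group on it, C6 is a bare methylene end, and O8 carries the formal negative charge. In partner B, C1 is the terminal alkyne carbon and C7 bears the dimethoxymethyl group. C6-C1 and O8-C7 form in the same step. C6-N5 drops to a single bond, and the triple bond C1-C7 becomes a double bond. The product ring has five atoms: N5, C6, C1, C7 and O8.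

From these structures the forecaster mistook the unsubstituted C6 for the more nucleophilic end of the dipole, which in a nitrone is the oxygen, and reasoned that C6 would reach for the terminal C1. The forecaster expected O8 to close on the substituted C7. It reasoned that C6-C1 should be the shorter of the two distances at the transition state, with O8-C7 the longer one. The forecaster judged that the ester group one methylene away from nitrogen would slightly lower the electron richness of the dipole. It expected the dimethoxymethyl group to be electronically modest, so neither partner should be strongly activated. The barrier should then be that of an unactivated addition counted from the prereactive complex. The forecaster pictured both new bonds at distances remote from their final single-bond values, and it pictured the pi systems already perturbed. The forecaster inferred a central transition state, neither early nor late.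

Turning to the calculation, the path has a single stage, and its saddle point has a single imaginary frequency of 411i cm-1. The optimised structure has a C6-C1 distance of 2.18 Å at the transition state; the forecast of 2.20 Å for C6-C1 is 0.02 Å longer than the calculated value and counts as a hit. The second new bond shows an O8-C7 distance of 2.17 Å. The forecast of 2.35 Å for O8-C7 is 0.18 Å longer than the calculated value. In the product ring the same two bonds stand at a C6-C1 distance of 1.50 Å at the product end of the path and an O8-C7 distance of 1.37 Å.

How far has the bonding come at the saddle point? By bond order is meant the Wiberg bond order in the IAO basis, by charge the IAO charge, at B3LYP-D3(BJ)/def2-SVP. The two new bonds have a C6-C1 bond order of 0.35 at the transition state and an O8-C7 bond order of 0.28. The bonds of the partners themselves stand at a C6-N5 bond order of 1.40, a C1-C7 bond order of 2.52 and an N5-O8 bond order of 1.24. In terms of progress, C6-C1 has covered 34% of the way to its product bond order, and O8-C7 has covered 26% of the way to its product bond order. The two forming bonds have made 30% of their change in bond order on average. The same structure has a synchronicity of 0.87 at the transition state. On the position of the saddle point along the path, the blind forecast that the transition state would be central does not hold: the transition state is early.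

The electrons of the two partners come next. Between the frontier orbitals, the gap from the HOMO of partner B to the LUMO of partner A at B3LYP-D3(BJ)/def2-SVP, 6.5 eV, is smaller than the gap from the HOMO of partner A to the LUMO of partner B at B3LYP-D3(BJ)/def2-SVP, 6.9 eV. At the saddle point, partner A has given up 0.03 e of charge at the transition state, and partner B has taken up 0.03 e of charge at the transition state.

What remains is the energy of the step. Energies are given in free energy (low modes after Grimme, 1 atm) at ωB97M-V/def2-TZVP//B3LYP-D3(BJ)/def2-SVP in the gas phase and a barrier is counted from the complex of the two partners, unless something else is named. For the cost of reshaping the partners, the electronic distortion energy of partner A at B3LYP-D3(BJ)/def2-SVP in the gas phase, 12.6 kcal/mol, is larger than that of partner B, 8.9 kcal/mol. The attraction of the partners comes to an electronic interaction energy of -19.2 kcal/mol between the two distorted partners at the transition state at B3LYP-D3(BJ)/def2-SVP in the gas phase. Over the whole step the calculation arrives at a reaction energy of -42.1 kcal/mol at ωB97M-V/def2-TZVP//B3LYP-D3(BJ)/def2-SVP in the gas phase, in free energy (low modes after Grimme, 1 atm), between the minima at the two ends of the path. The last question is the height of the barrier itself. The barrier in free energy (low modes after Grimme, 1 atm) above the complex of the two partners in the gas phase, always with the saddle point and the minima on both sides as optimised at B3LYP-D3(BJ)/def2-SVP, comes to 15.3 kcal/mol at B3LYP-D3(BJ)/def2-SVP, 14.3 kcal/mol at B3LYP-D3(BJ)/6-31G(d), 18.5 kcal/mol at M06-2X/6-311+G(d,p), 18.8 kcal/mol at M06-2X/def2-TZVP and 17.5 kcal/mol at ωB97M-V/def2-TZVP. The blind forecast of 21.0 kcal/mol for the barrier in free energy (low modes after Grimme, 1 atm) above the complex of the two partners at ωB97M-V/def2-TZVP//B3LYP-D3(BJ)/def2-SVP in the gas phase lies 3.5 kcal/mol over the calculated value.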